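Let us start with what sits on the reacting atoms. The three-atom partner `[CH2:1]=[N+:8]=[N-:6]` ends in a methylene carbon, C1, on one side and a nitrogen with a formal negative charge, N6, on the other, with N8 between them. The alkene `COC(=O)[C:9](SC)=[CH2:2]` has an unsubstituted methylene end, C2, while C9 bears both the ester group and the methylthio group. In the product `COC(=O)[C@:9]1(SC)[CH2:1][N:8]=[N:6][CH2:2]1` a new bond C1-C9 forms and a new bond N6-C2 forms. C9 drops to a single bond with C2, and C1 drops to a single bond with N8. At the transition state the reacting atoms make a ring of five.

What would one say from the drawings alone? The forecaster reasoned that two pi bonds are traded for two sigma bonds, so that the step should release a lot of energy. It reasoned that the quaternary carbon and the lost conjugation of the ester with the alkene would take something back. For the climb, the forecaster thought that a small reactive dipole and an alkene bearing an ester should keep it low. The forecaster argued that this pairing puts the dipole carbon on the substituted alkene carbon, and it expected this to be the harder orientation. The barrier should therefore lie toward the upper end for additions of this sort.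

Now we need a convention for our energies: barriers are counted from the separated molecules; unless something else is named they are given in electronic energy, in the gas phase, at ωB97M-V/def2-TZVP//B3LYP-D3(BJ)/def2-SVP. For this saddle point the calculation gives a barrier in electronic energy above the separated molecules at ωB97M-V/def2-TZVP//B3LYP-D3(BJ)/def2-SVP in the gas phase that comes to 12.0 kcal/mol. The blind forecast of 17.0 kcal/mol for the barrier in electronic energy above the separated molecules at ωB97M-V/def2-TZVP//B3LYP-D3(BJ)/def2-SVP in the gas phase lies 5.0 kcal/mol over the calculated value. Across the step as a whole we write down a reaction energy in electronic energy between the separate, relaxed molecules of the two sides at ωB97M-V/def2-TZVP//B3LYP-D3(BJ)/def2-SVP in the gas phase that comes to -37.6 kcal/mol. On that quantity, the blind forecast of -34.0 kcal/mol for the reaction energy in electronic energy between the separate, relaxed molecules of the two sides at ωB97M-V/def2-TZVP//B3LYP-D3(BJ)/def2-SVP in the gas phase lies 3.6 kcal/mol over the calculated value.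

The same saddle point carries several numbers once we change the method: on the geometries optimised at B3LYP-D3(BJ)/def2-SVP, the saddle point's and those of the minima on both sides, the barrier in electronic energy above the separated molecules in the gas phase comes to 9.2 kcal/mol at B3LYP-D3(BJ)/def2-SVP, 11.5 kcal/mol at B3LYP-D3(BJ)/def2-TZVP, 9.7 kcal/mol at M06-2X/6-31G(d) and 12.0 kcal/mol at ωB97M-V/def2-TZVP. Going through the shifts one by one, set against B3LYP-D3(BJ)/def2-SVP, B3LYP-D3(BJ)/def2-TZVP//B3LYP-D3(BJ)/def2-SVP raises the barrier, counted from the separated molecules, by 2.4 kcal/mol, both in electronic energy in the gas phase. For the other functional, set against B3LYP-D3(BJ)/def2-SVP, M06-2X/6-31G(d)//B3LYP-D3(BJ)/def2-SVP moves the barrier, counted from the separated molecules, by 0.5 kcal/mol, which counts as about the same, both in electronic energy in the gas phase.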